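In `[N-:6]=[N+:2]=[O:9].CC[C:7](C(=O)OC)=[CH2:4]>>CC[C@:7]1(C(=O)OC)[O:9][N:2]=[N:6][CH2:4]1`, the alkene carbon C7 carries an ethyl group and a methyl ester group, and its double-bond partner C4 is a bare methylene end with two hydrogens and no substituent. The other molecule, nitrous oxide, is a chain of three atoms: N2 stands in the middle with a formal positive charge, N6 is the terminal nitrogen with a formal negative charge, and O9 is the terminal oxygen. The two molecules join end to end across the alkene. O9 attaches to the substituted carbon, where the new bond O9-C7 forms, and N6 attaches to the methylene end, where the new bond N6-C4 forms. In the same step, O9-N2 drops to a single bond and C7-C4 drops to a single bond. The product is an uncharged ring of five atoms. Its C7 is a stereocentre with four different substituents, its C4 is a ring methylene, and the formal charges of N2 and N6 are gone.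

We have computed 32 reactions of this reaction's class ourselves and counted them into a card (the numbers of one class's reactions, counted together); as drawn, each of them is a 1,3-dipolar cycloaddition of nitrous oxide to an alkene; these reactions all pair nitrous oxide with N-allylmaleimide, or a monosubstituted or 1,1-disubstituted alkene; the card takes, of each reaction, the path that bonds the substituted carbon of the alkene to the oxygen end of the dipole. At ωB97M-V/def2-TZVP//B3LYP-D3(BJ)/def2-SVP in the gas phase, all energies are electronic; a barrier counts from the separated molecules. The card's barriers have a median of 27.8 kcal/mol; eight of ten lie between 27.0 kcal/mol and 28.4 kcal/mol. As an estimate for a member left out, the median of the others has a mean absolute error of 0.6 kcal/mol; for 97% of the members it lies within two kcal/mol. Estimated from the other members alone, this reaction's barrier is 27.8 kcal/mol. This reaction's barrier from the calculation itself is 27.9 kcal/mol. This reaction's barrier falls inside the span of eight of ten of the card's barriers. Estimate and calculation lie 0.1 kcal/mol apart, the estimate too low; on the mean the card errs by 0.6 kcal/mol, so this miss is the smaller. At the saddle point, for O9-C7 eight of ten of the card's reactions have 2.11 Å to 2.23 Å, the card estimates 2.12 Å, and the calculation gives 2.15 Å; for N6-C4 eight of ten of the card's reactions have 1.91 Å to 2.01 Å, the card estimates 1.97 Å, and the calculation gives 1.93 Å.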